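`C[C:9](O)=[O:7].C=[CH:6]C`

The ring of reacting atoms at the saddle point has four members, C9, O7, H6 and C6, and the reaction as drawn is `C[C:9](O)=[O:7].C=[CH:6]C>>C=[C:6](C)[C:9](C)(O)[OH:7]`. The steps classed with this one are steps that start from two molecules, taken from a public data set and computed anew; they share one pattern of bonds with it: a carbon-carbon bond forms, a hydrogen-oxygen bond forms, a carbon-hydrogen bond breaks and a carbon-oxygen double bond becomes a single bond. Of a structure only the changing bonds, and which of them have an atom in common, decide on membership; 10 non-hydrogen atoms is the largest member's size.

Here the two molecules are acetic acid, `C[C:9](=[O:7])O`, and propene, `C=[CH:6]C`. In the acid, C9 is the carboxyl carbon: it carries a methyl group and a hydroxyl group, and O7 is its doubly bonded oxygen. In propene, C6 is the middle carbon of the three: it carries a methyl group, a double bond to the methylene end, and H6, the one hydrogen on that carbon. Two bonds form between the molecules: C9-C6 forms, joining the carboxyl carbon to the middle carbon of propene, and O7-H6 forms on the acid's doubly bonded oxygen. C6-H6 breaks, and C9-O7 drops to a single bond. In the product, `C=[C:6](C)[C:9](C)(O)[OH:7]`, C9 bears a methyl group, two hydroxyl groups and C6, O7 bears the former H6, and C6 has C9 where H6 stood.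

B3LYP-D3(BJ)/def2-SVP for energies, geometries and harmonic frequencies alike, ideal gases at 298.15 K and 1 atm each; in this class two molecules meet at the saddle point, and barriers count from the separated molecules. A free energy of activation holds more than the electronic barrier: the changes in zero-point energy and thermal enthalpy, and the entropy change times minus the temperature. In free energy the barrier of this step reads 83.3 kcal/mol, in electronic energy 73.9 kcal/mol: they differ by the correction, +9.4 kcal/mol. By itself the entropy term is +12.4 kcal/mol: two molecules that moved freely are one unit at the saddle point, and that motion is now vibration. In the 86 steps counted for this class the median correction is +9.3 kcal/mol, four in five from +7.4 kcal/mol to +10.7 kcal/mol; this step's correction lies inside that range. A margin of 1.9 kcal/mol around the electronic barrier plus 9.3 kcal/mol took in at least four in five of these steps: keep it for a further step. 73.9 kcal/mol plus 9.3 kcal/mol makes 83.2 kcal/mol; computed: 83.3 kcal/mol; the gap, 0.1 kcal/mol, lies inside the margin.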